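What could the forecaster see? It had the structures and the two bonds that change, and it had no number from the calculation. The structures are these: `c1ccccc1[C@@H](N1[C@H](c2[c:9](nc(C3CC3)n2CC1)[Cl:7])CCc1c(cc(cc1)C(F)(F)F)F)C(NC)=O.c1ccc[n-:1]1>>O=C(NC)[C@H](N1[C@H](c2n(CC1)c(n[c:9]2-[n:1]1cccc1)C1CC1)CCc1c(F)cc(cc1)C(F)(F)F)c1ccccc1.[Cl-:7]`. On the left, C9 carries Cl7, and N1 of the pyrrolide carries the negative charge. On the right, C9-N1 is a new bond, C9-Cl7 is lost, and Cl7 stands as chloride. The change drawn is an attack by an anionic nucleophile at a halogen-bearing aromatic carbon. Three things have to be known here: how high the barrier stands, how long C9-N1 is at the transition state, and how long C9-Cl7 is there.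

The forecaster judged the fused imidazole ring to be electron-rich and poorly equipped to accept charge. It thought the pyrrolide a rather weak nucleophile because of its delocalised charge. The forecaster expected the anion to bind strongly to polarised hydrogens of the substrate, and that binding would be partly given up in reaching C9. From these points the forecaster inferred a figure for the barrier. The forecaster reasoned that the ring would demand a close approach of the nucleophile, and it expected a fairly well-formed C9-N1 bond at the saddle point. It expected C9-Cl7 to be clearly stretched there, since chloride should leave readily once the ring had taken up charge.

Each of these claims needs a number, and each number needs a stated origin.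

The neural network potential OrbMol v2 provided both geometries and energies. Counting starts at the two partners' complex, with gas-phase electronic energy, where nothing else is named.

How high, then, is the barrier? The calculation finds a barrier of 38.5 kcal/mol. The blind guess of 33.0 kcal/mol for the barrier lay 5.5 kcal/mol too low. And what separates the two sides of the step? Here the answer is a reaction energy of -31.2 kcal/mol, from start to end of the path, the products staying together as one complex. The path began from one initial conformer.

Next comes the geometry, and with it a question of definition. GFN2-xTB supplied the Wiberg bond orders and the charges. How close is the incoming nitrogen at the transition state? The computed structure has C9-N1 measuring 1.86 Å in the transition structure, and the forecast of 1.80 Å for C9-N1 was 0.06 Å too short. Two companion figures describe this bond: a bond order of 0.49 for C9-N1 and a C9-N1 distance of 1.41 Å at the product end of the path.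

What remains to be asked concerns the bond to chlorine. The saddle point carries a bond order of 0.75 for C9-Cl7 at the transition state. The reactant has C9-Cl7 of length 1.73 Å at the start of the path, and the saddle point has C9-Cl7 of length 1.90 Å in the transition state. The forecast of 2.20 Å for C9-Cl7 turned out 0.30 Å too long. The potential stands in for ωB97M-V/def2-TZVPD. The energy of the saddle point was lowered by three tenths of a kcal/mol, a shift fitted to DFT on like steps.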